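`N#C[C:1]1=[C:9](C2CCCC2)[O:5][C:3](=[O:7])[C:4]1=[O:10]`

In the five-membered ring of the reactant, C1 bears the cyano group and C9 bears the cyclopentyl ring. C1 and C9 are joined by a double bond, and O5 links C9 to C3. C3 carries the carbonyl oxygen O7, its neighbour C4 carries the carbonyl oxygen O10, and C4 closes the ring at C1, so two carbonyl groups stand side by side. The step as drawn is `N#C[C:1]1=[C:9](C2CCCC2)[O:5][C:3](=[O:7])[C:4]1=[O:10]>>N#C[C:1]([C:9](C1CCCC1)=[O:5])=[C:4]=[O:10].[C-:3]#[O+:7]`. The step drawn here, read from left to right, is a loss of carbon monoxide from a furan-2,3-dione to an alpha-oxoketene. The bonds O5-C3 and C3-C4 break, so C3 and O7 leave as carbon monoxide.

From these structures, C3-C4 would be expected to stretch first. The forecaster reasoned that this bond would be weak because it joins two carbonyl carbons. The forecaster pictured density at C4 flowing toward C1 as that bond stretched, with help from the cyano group. O5-C3 was thought to be an ordinary ester-type linkage that would give way only once the departing fragment had begun to pivot away. The forecaster concluded that the path would run in two stages through a single barrier. The forecaster assumed that the conjugated product and the new triple bond would roughly offset the two bonds lost, which would put the transition state near the middle of the path. The forecaster judged that gentle heating would suffice, and it thought the cyano group would bring the barrier down somewhat.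

The setting, unless another is named: electronic energy, B3LYP-D3(BJ)/def2-SVP, the gas phase, with a barrier measured from the minimum at the reactant end of the path. By bond order is meant the Wiberg bond order in the IAO basis. The bonds to watch on the path are O5-C3 and C3-C4: at 25% of the stretch of the path in which the bonds change, the electronic energy at B3LYP-D3(BJ)/def2-SVP in the gas phase is 20.5 kcal/mol above the minimum at the reactant end of the path, with O5-C3 at 1.85 Å (bond order 0.46), C3-C4 at 1.75 Å (0.70). Where does the transition state lie? The transition state lies at 55% of the stretch of the path in which the bonds change. Again C3 is the atom to look at: at 55% of the stretch of the path in which the bonds change, the electronic energy at B3LYP-D3(BJ)/def2-SVP in the gas phase is 28.3 kcal/mol above the minimum at the reactant end of the path, with O5-C3 at 2.17 Å (bond order 0.18), C3-C4 at 2.16 Å (0.30). At 55% of that stretch the path is not yet at its end: the energy there lies 9.0 kcal/mol above the minimum at the product end of the path. The step as a whole comes to a reaction energy of 19.3 kcal/mol at B3LYP-D3(BJ)/def2-SVP in the gas phase, in electronic energy, between the minima at the two ends of the path. At this level the step is more uphill than the rough balance of bonding gained and lost that the forecaster assumed.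

How far have the bonds come at the transition state? The blind forecast that the transition state would be central does not hold: judged by how far the bond changes have come at the transition state, 74% on average (under 40% early, over 60% late), the transition state is late; the per cent of the stretch says where it lies on the way, which is another measure. Do O5-C3 and C3-C4 change together or one after the other? The blind forecast that C3-C4 would change before O5-C3 along the path does not hold: along the path O5-C3 changes before C3-C4. O5-C3 has made half of its change by 24% of the stretch of the path in which the bonds change, and C3-C4 has made half of its change by 44% of that stretch. As for the profile, the blind forecast that the path would run in two stages does not hold: the path runs in one stage.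

How high is the barrier? The calculation gives a 27.1 kcal/mol barrier at ωB97M-V/def2-TZVP//B3LYP-D3(BJ)/def2-SVP in the gas phase, in electronic energy, above the minimum at the reactant end of the path, beside a 28.3 kcal/mol barrier at B3LYP-D3(BJ)/def2-SVP in the gas phase, in electronic energy, above the minimum at the reactant end of the path. The blind forecast of 30.0 kcal/mol for the barrier in electronic energy above the minimum at the reactant end of the path at B3LYP-D3(BJ)/def2-SVP in the gas phase proved 1.7 kcal/mol too high, which counts as a hit.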